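What is the barrier of the step `O=[S@@:1](c1ccncc1)[O:7][CH2:3][CH:4]=[CH2:5]>>O=[S@:1](c1ccncc1)([CH2:5][CH:4]=[CH2:3])=[O:7]`, and how far does its number differ between levels of theory for one set of optimised structures? In the structure on the left, S1 carries a doubly bonded oxygen, a pyridine ring bound through the carbon opposite the ring nitrogen, and O7. O7 links S1 to the allyl group: C3 is the methylene carbon on O7, C4 is the next carbon, and C5 is the methylene end of the double bond. On the right, S1 carries two doubly bonded oxygens, the same pyridine ring and C5, and the double bond lies between C4 and C3.

The step drawn here, read from left to right, is a [2,3] rearrangement of an allyl sulfinate to an allyl sulfone.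

C5-S1 forms as a new bond and C3-O7 breaks. C4-C3 rises to a double bond, C5-C4 drops to a single bond, and O7-S1 rises to a double bond. At the saddle point the reacting atoms S1, O7, C3, C4 and C5 form a ring of five atoms.

The saddle point and the minima on both sides were optimised at B3LYP-D3(BJ)/def2-SVP, and every other level is a single point on those geometries. Three questions are open. How high is the barrier at the level of the geometries? What separates the two ends of the step? What do the other levels give?

For the energies here, the level is B3LYP-D3(BJ)/def2-SVP in the gas phase and the energies are given in electronic energy, unless something else is named; a barrier is counted from the reactant at its lowest located minimum. The calculation assigns the step a 36.7 kcal/mol barrier at B3LYP-D3(BJ)/def2-SVP in the gas phase, in electronic energy, above the reactant at its lowest located minimum. Its two ends are separated by a reaction energy of 3.7 kcal/mol at B3LYP-D3(BJ)/def2-SVP in the gas phase, in electronic energy, between the reactant and the product, each at its lowest located minimum.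

The first single point keeps the basis set of the geometry's level and changes the functional: ωB97X-D/def2-SVP. Here the step has a 43.2 kcal/mol barrier at ωB97X-D/def2-SVP//B3LYP-D3(BJ)/def2-SVP in the gas phase, in electronic energy, above the reactant at its lowest located minimum. Its two ends are separated by a reaction energy of 1.5 kcal/mol at ωB97X-D/def2-SVP//B3LYP-D3(BJ)/def2-SVP in the gas phase, in electronic energy, between the reactant and the product, each at its lowest located minimum. How large is the shift in the barrier? From B3LYP-D3(BJ)/def2-SVP to ωB97X-D/def2-SVP//B3LYP-D3(BJ)/def2-SVP the barrier, counted from the reactant at its lowest located minimum, rises by 6.5 kcal/mol; both barriers are in electronic energy in the gas phase.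

The next level keeps that functional and takes another basis set: ωB97X-D/6-311+G(d,p). The step now has a 40.0 kcal/mol barrier at ωB97X-D/6-311+G(d,p)//B3LYP-D3(BJ)/def2-SVP in the gas phase, in electronic energy, above the reactant at its lowest located minimum. For its two ends there is a reaction energy of -1.7 kcal/mol at ωB97X-D/6-311+G(d,p)//B3LYP-D3(BJ)/def2-SVP in the gas phase, in electronic energy, between the reactant and the product, each at its lowest located minimum. What is the shift this time? From B3LYP-D3(BJ)/def2-SVP to ωB97X-D/6-311+G(d,p)//B3LYP-D3(BJ)/def2-SVP the barrier, counted from the reactant at its lowest located minimum, rises by 3.3 kcal/mol; both barriers are in electronic energy in the gas phase.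

The last level has another functional and another basis set than the level of the geometries. With it the step has a 43.0 kcal/mol barrier at M06-2X/6-31G(d)//B3LYP-D3(BJ)/def2-SVP in the gas phase, in electronic energy, above the reactant at its lowest located minimum. Its two ends are separated by a reaction energy of 1.1 kcal/mol at M06-2X/6-31G(d)//B3LYP-D3(BJ)/def2-SVP in the gas phase, in electronic energy, between the reactant and the product, each at its lowest located minimum. What shift remains to be stated? From B3LYP-D3(BJ)/def2-SVP to M06-2X/6-31G(d)//B3LYP-D3(BJ)/def2-SVP the barrier, counted from the reactant at its lowest located minimum, rises by 6.3 kcal/mol; both barriers are in electronic energy in the gas phase. Outside that comparison, ωB97M-V/def2-TZVP, which benchmarks usually find more accurate, gives this step a barrier of 37.1 kcal/mol and a reaction energy of -10.7 kcal/mol on the same geometries.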